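Notes to self, starting at the reactant end of the path, where every bond still stands as drawn on the left. The step as drawn: `CO[B:1](OC)[CH2:3][C:6]#[C:5]C.C[CH:2]=[O:9]>>CO[B:1](OC)[O:9][C@H:2](C)[C:5](C)=[C:6]=[CH2:3]`.

Read the boron partner atom by atom. B1 carries two methoxy groups and the methylene carbon C3. C3 is bonded to C6, a triple bond joins C6 to C5, and C5 carries a methyl group. In the other partner, C2 is the carbonyl carbon: it carries a methyl group and a hydrogen, and a double bond joins it to O9.

The step drawn here, read from left to right, is a propargylboration of an aldehyde, in which the far end of the triple bond takes the carbonyl carbon over a ring of six.

Now compare the two sides. Two bonds form and one breaks: C5-C2 and B1-O9 form, C3-B1 breaks. O9-C2 drops to a single bond. C6-C3 rises to a double bond. C5-C6 is a triple bond on the left and a double bond on the right. On the right, C3 is a terminal methylene carbon, and C6 is bonded to C3 and C5 by double bonds. O9 links C2 to B1, and B1 keeps both methoxy groups. C2 is a stereocentre as drawn, bearing O9, a methyl group, a hydrogen and C5.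

Two things are open: the place of the transition state, and the order of the bond changes at boron.

For everything numerical from here on: what follows is electronic energy at B3LYP-D3(BJ)/def2-SVP in the gas phase wherever nothing else is named, with each barrier counted from the complex of the two partners. The bond orders are of Wiberg's kind, in the IAO basis.

Where does the transition state lie? The transition state comes at 52% of the stretch of the path in which the bonds change. Judged by how far the bond changes have come, the transition state is early.

Look at the three drawn bonds C5-C2, B1-O9 and C3-B1 there. 52% into the stretch of the path in which the bonds change, the electronic energy at B3LYP-D3(BJ)/def2-SVP in the gas phase stands at 11.6 kcal/mol above the complex of the two partners; C5-C2 is 2.21 Å long (bond order 0.29), B1-O9 is 1.57 Å long (0.68), C3-B1 is 1.75 Å long (0.67).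

How high is that climb? The calculation gives an 11.6 kcal/mol barrier in electronic energy above the complex of the two partners at B3LYP-D3(BJ)/def2-SVP in the gas phase. Beside it stands a 15.0 kcal/mol barrier in electronic energy above the complex of the two partners at ωB97M-V/def2-TZVP//B3LYP-D3(BJ)/def2-SVP in the gas phase.

B1 is the atom to watch next: B1-O9 forms on it and C3-B1 breaks. Do its two bonds change together or one after the other? Along the path C3-B1 lags behind B1-O9. In numbers, B1-O9 is half changed at 41% of the stretch of the path in which the bonds change, and C3-B1 is half changed at 66% of that stretch. Along the path the bonds change in one stage.

Then back to C5-C2, B1-O9 and C3-B1. 98% into the stretch of the path in which the bonds change, the electronic energy at B3LYP-D3(BJ)/def2-SVP in the gas phase stands at 17.1 kcal/mol below the complex of the two partners; C5-C2 is 1.56 Å long (bond order 0.92), B1-O9 is 1.38 Å long (1.07), C3-B1 is 2.37 Å long (0.11). The point at 98% of that stretch is not the path's end: its energy stands 17.7 kcal/mol above the minimum at the product end of the path. The step has a reaction energy in electronic energy between the minima at the two ends of the path at B3LYP-D3(BJ)/def2-SVP in the gas phase that comes to -34.8 kcal/mol.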